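On seeing `CC(C)NC=O` drawn beside `CC(C)N=C=O` and `[H][H]`, the forecaster thought of a four-centre loss of dihydrogen from a formamide. The labelled reaction is `CC(C)[NH:1][CH:9]=O>>CC(C)[N:1]=[C:9]=O.[H][H]`. As drawn, H9 sits on the formyl carbon C9 and H1 on the amide nitrogen N1, and these two atoms are directly bonded to each other. The isopropyl group is attached to N1 and takes no part in the change of bonds. As the structures are drawn, H1-H9 forms, C9-H9 breaks and N1-H1 breaks. The reacting atoms N1, C9, H9 and H1 form a ring of four atoms at the transition state.

The forecaster reasoned that nothing catalyses the step and that no lone pair helps either hydrogen to move in a proton-like way. It reasoned that both hydrogens leave as partners of one covalent molecule, so the barrier should be of the kind that belongs to a forbidden four-centre shift. The isopropyl group, which in fact sits on N1 itself, was mistakenly thought to stand remote from the breaking bonds, and so was not expected to bring the barrier down. The forecaster argued that the delocalised amide would have to give up the conjugation of its nitrogen lone pair with the carbonyl group, and that this should add to the cost. For the geometry, the forecaster pictured a saddle point at which the two hydrogens would already stand close to bonding distance, a little beyond the separation in the free molecule. It expected N1-H1 to be considerably stretched there. The forecaster concluded that a forming bond so close to complete and two extended breaking bonds should place the transition state late along the path.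

The geometry comes before the energy. In the optimised reactant the amide hydrogen is bound with an N1-H1 distance of 1.01 Å at the reactant end of the path, and the formyl hydrogen with a C9-H9 distance of 1.12 Å. At the other end, the released molecule has an H1-H9 distance of 0.76 Å at the product end of the path. Between these limits lies the saddle point, where the two hydrogens have approached to an H1-H9 distance of 1.01 Å at the transition state. The forecast of 1.00 Å for H1-H9 was 0.01 Å too short, which counts as a hit. The bond from nitrogen to its hydrogen is the next to inspect, and the optimised structure has an N1-H1 distance of 1.38 Å. On this length, the forecast of 1.35 Å for N1-H1 was 0.03 Å too short, which counts as a hit. The third side of the ring that involves a hydrogen shows a C9-H9 distance of 1.53 Å.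

Lengths alone do not say how much bonding remains, and for that a bond-order analysis is needed: the bond orders are of Wiberg's kind, in the IAO basis and the charges are IAO charges, at B3LYP-D3(BJ)/def2-SVP. The new bond between the hydrogens carries a bond order of 0.35 for H1-H9 at the transition state, and H1-H9 stands at 36% of its change in bond order. For the two bonds that break, the bond order of C9-H9 at the transition state, 0.36, and that of N1-H1, 0.34, are about the same. Expressed as progress, C9-H9 stands at 60% of its change in bond order at the transition state, while N1-H1 stands at 62% of its change in bond order. The fourth side of the ring, which changes only in order, has a bond order of 1.54 for N1-C9. The analysis assigns the whole set a synchronicity of 0.84 at the transition state, and the path has a single stage. The charges tell where the electrons go. The calculation finds H9 with a charge of 0.08 e at the reactant end of the path and H9 with a charge of -0.11 e at the transition state. Its partner appears as H1 with a charge of 0.25 e at the reactant end of the path and as H1 with a charge of 0.24 e at the transition state. As a measure for the ring as a whole, the three forming and breaking bonds have made 53% of their change in bond order on average. Concerning the position of the saddle point on the path, the blind forecast that the transition state would be late does not hold: the transition state is central.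

What remains is the height of the saddle point. For the energies, the level is M06-2X/def2-TZVP//B3LYP-D3(BJ)/def2-SVP in the gas phase and the energies are given in electronic energy, unless something else is named; a barrier is counted from the minimum at the reactant end of the path. The separated isocyanate and dihydrogen correspond to a reaction energy in electronic energy between the minima at the two ends of the path at M06-2X/def2-TZVP//B3LYP-D3(BJ)/def2-SVP in the gas phase that comes to 24.2 kcal/mol. The climb from the formamide to the four-membered ring is an 85.7 kcal/mol barrier in electronic energy above the minimum at the reactant end of the path at M06-2X/def2-TZVP//B3LYP-D3(BJ)/def2-SVP in the gas phase. The blind forecast of 78.0 kcal/mol for the barrier in electronic energy above the minimum at the reactant end of the path at M06-2X/def2-TZVP//B3LYP-D3(BJ)/def2-SVP in the gas phase was 7.7 kcal/mol too low.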